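In `C[CH2:1][CH:7]=O`, C1 is a methylene carbon. It carries a methyl group on one side and the aldehyde carbon C7 on the other. C7 bears the carbonyl oxygen and its own hydrogen, H7. One of the hydrogens on C1 is H1. The two hydrogens that matter sit on neighbouring carbons.

Which bonds must change to reach `CC=C=O` and `[H][H]`? The whole step is `C[CH2:1][CH:7]=O>>C[CH:1]=[C:7]=O.[H][H]`. C1-H1 breaks and C7-H7 breaks, while H1-H7 forms. The drawn product has a double bond where the reactant had a single one, and C1-C7 rises to a double bond. The carbonyl oxygen stays on C7, and the methyl group stays on C1.

What shape does the saddle point take? The reacting atoms are C1, C7, H7 and H1, and at the saddle point they form a ring of four atoms. The saddle point and the minima on both sides of it were optimised at B3LYP-D3(BJ)/def2-SVP in the gas phase. Every other level named below is a single point on those geometries.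

From where is the barrier counted, and in which kind of energy? The convention is stated once: barriers are counted from the minimum at the reactant end of the path; unless something else is named they are given in electronic energy, in the gas phase, at B3LYP-D3(BJ)/def2-SVP.

How high is the barrier for taking two hydrogens off adjacent carbons in the same step? At the geometry's own level the calculation finds a 78.8 kcal/mol barrier in electronic energy above the minimum at the reactant end of the path at B3LYP-D3(BJ)/def2-SVP in the gas phase.

What do the other levels give for the same saddle point? The parent level comes next, with a 78.9 kcal/mol barrier in electronic energy above the minimum at the reactant end of the path at B3LYP/def2-SVP//B3LYP-D3(BJ)/def2-SVP in the gas phase. Then comes a level with another basis set, and the result is an 82.3 kcal/mol barrier in electronic energy above the minimum at the reactant end of the path at M06-2X/def2-TZVP//B3LYP-D3(BJ)/def2-SVP in the gas phase. The remaining level yields an 81.6 kcal/mol barrier in electronic energy above the minimum at the reactant end of the path at ωB97M-V/def2-TZVP//B3LYP-D3(BJ)/def2-SVP in the gas phase.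

Where does the product end of the path lie? The geometry's own level has a 36.1 kcal/mol reaction energy in electronic energy between the minima at the two ends of the path at B3LYP-D3(BJ)/def2-SVP in the gas phase. The single points follow in the order used above, beginning with a 35.4 kcal/mol reaction energy in electronic energy between the minima at the two ends of the path at B3LYP/def2-SVP//B3LYP-D3(BJ)/def2-SVP in the gas phase. After it stands a 34.4 kcal/mol reaction energy in electronic energy between the minima at the two ends of the path at M06-2X/def2-TZVP//B3LYP-D3(BJ)/def2-SVP in the gas phase. The list closes with a 35.6 kcal/mol reaction energy in electronic energy between the minima at the two ends of the path at ωB97M-V/def2-TZVP//B3LYP-D3(BJ)/def2-SVP in the gas phase.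

How does each barrier stand against that of the geometry's own level? For the parent level, set against B3LYP-D3(BJ)/def2-SVP, B3LYP/def2-SVP//B3LYP-D3(BJ)/def2-SVP moves the barrier, counted from the minimum at the reactant end of the path, by 0.2 kcal/mol, which counts as about the same, both in electronic energy in the gas phase. Turning to the next level, set against B3LYP-D3(BJ)/def2-SVP, M06-2X/def2-TZVP//B3LYP-D3(BJ)/def2-SVP raises the barrier, counted from the minimum at the reactant end of the path, by 3.5 kcal/mol, both in electronic energy in the gas phase. And for the remaining one, set against B3LYP-D3(BJ)/def2-SVP, ωB97M-V/def2-TZVP//B3LYP-D3(BJ)/def2-SVP raises the barrier, counted from the minimum at the reactant end of the path, by 2.8 kcal/mol, both in electronic energy in the gas phase.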